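`C[Si](C)(C)[CH:2]=[N+:7]=[N-:3].FC(F)(F)[C:6]#[CH:9]`

Start with what is drawn. C2 carries a hydrogen and a trimethylsilyl group, and it is bonded to N7. N7 bears the formal plus charge. N3 sits at the far end of the chain and bears the formal minus charge. On the other partner, a triple bond joins C6 and C9. C6 carries the trifluoromethyl group, and C9 carries a hydrogen. Written out, the step is `C[Si](C)(C)[CH:2]=[N+:7]=[N-:3].FC(F)(F)[C:6]#[CH:9]>>C[Si](C)(C)[C@@H:2]1[N:7]=[N:3][CH:9]=[C:6]1C(F)(F)F`.

The step drawn here, read from left to right, is a 1,3-dipolar cycloaddition of a diazo compound to an alkyne.

Now I read the new connections off the right-hand side. C2-C6 forms. N3-C9 forms. That makes two new bonds, and I commit to that map. The ring on the right holds five atoms: C2, N7, N3, C9 and C6. So the carbon with the silicon group and the carbon with the trifluoromethyl group end up as ring neighbours. C9 keeps its hydrogen and ends up bonded to N3. C2-N7 drops to a single bond. C6-C9 drops to a double bond. The formal charges on N7 and N3 are gone on the right-hand side. C2 ends up with four different groups on it.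

That settles the drawing. Now I need the energies and the bonds along the path, and I fix the conventions for them. For the energies, the level is B3LYP-D3(BJ)/def2-SVP in the gas phase and the energies are given in electronic energy, unless something else is named; a barrier is counted from the complex of the two partners. For the bonds, bond orders are Wiberg bond orders in the IAO basis.

Two atom pairs are mine to watch: C2 with C6, and N3 with C9. 3% into the stretch of the path in which the bonds change, the electronic energy at B3LYP-D3(BJ)/def2-SVP in the gas phase stands at 7.1 kcal/mol above the complex of the two partners; C2-C6 is 2.64 Å long (bond order 0.08), N3-C9 is 2.61 Å long (0.07).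

Where does the transition state lie? The transition state comes at 34% of the stretch of the path in which the bonds change.

Is that an early or a late transition state? Judged by how far the bond changes have come, the transition state is early.

How high does it stand? The climb comes out as a 13.2 kcal/mol barrier in electronic energy above the complex of the two partners at B3LYP-D3(BJ)/def2-SVP in the gas phase. Beside it stands a 15.4 kcal/mol barrier in electronic energy above the complex of the two partners at ωB97M-V/def2-TZVP//B3LYP-D3(BJ)/def2-SVP in the gas phase.

The path runs in one stage.

Now I return to my two atom pairs, C2 with C6 and N3 with C9. 51% into the stretch of the path in which the bonds change, the electronic energy at B3LYP-D3(BJ)/def2-SVP in the gas phase stands at 7.7 kcal/mol above the complex of the two partners; C2-C6 is 2.03 Å long (bond order 0.58), N3-C9 is 2.09 Å long (0.52).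

The point at 51% of that stretch is not the path's end: its energy stands 63.3 kcal/mol above the minimum at the product end of the path. For the whole step, the calculation gives a reaction energy in electronic energy between the minima at the two ends of the path at B3LYP-D3(BJ)/def2-SVP in the gas phase that comes to -55.6 kcal/mol.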